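What happens to the bonds in the step `O=[C:4]([NH2:5])[C@H:2]1CO1>>C1O[CH2:2]1.O=[C:4]=[NH:5]`, and where does its barrier stand among the steps of its class?

C2-H5 has to be made, N5-H5 and C4-C2 have to be broken, and N5-C4 rises to a double bond. Steps of two public data sets, computed anew, with the same pattern of forming, breaking and order-changing bonds between the same elements make up its class.

The reactant `[NH2:5][C:4](=O)[C@H:2]1CO1` is an oxirane that carries a primary amide group on one ring carbon. Its three-membered ring holds C2, a methylene carbon and the ring oxygen. C2 is the ring carbon with the amide group: as drawn it is a stereocentre, and it bears one hydrogen besides its two ring bonds and its bond to C4. C4 is the carbonyl carbon of the amide, with a double bond to the carbonyl oxygen, a single bond to N5 and the bond to C2. N5 bears two hydrogens, and H5 is one of them. No bond of the ring changes in this step: C2 keeps its bonds to the methylene carbon and to the ring oxygen. The carbonyl bond of C4 is drawn double on both sides.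

One molecule enters the step and two come out of it. H5 passes from N5 to C2, and the unit of C4, its oxygen and N5 parts from the ring carbon. At the saddle point the reacting atoms C2, C4, N5 and H5 form a ring of four atoms.

The products are `C1[CH2:2]O1`, the parent oxirane, in which C2 bears the former H5 as a second hydrogen and is no stereocentre, and `[NH:5]=[C:4]=O`, isocyanic acid, in which C4 has double bonds to N5 and to oxygen and N5 bears one hydrogen.

Barriers from the minimum at the reactant end of the path, in electronic energy, in the gas phase, on geometries optimised at B3LYP-D3(BJ)/def2-SVP.

From M06-2X/def2-TZVP to ωB97M-V/def2-TZVP this step's barrier goes from 90.6 kcal/mol to 90.3 kcal/mol: by -0.3 kcal/mol.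

Of its class 175 steps are computed alike: for them that move has a median of -0.5 kcal/mol, and eight of ten lie between -2.0 kcal/mol and +0.7 kcal/mol: this step lies inside that span.

The class's median move, -0.5 kcal/mol, is small: what counts on a next step of this class computed alike is the allowance: the barrier at M06-2X/def2-TZVP with the median added came within 1.5 kcal/mol of the barrier at ωB97M-V/def2-TZVP in eight of ten or more of these steps.

For this step too the sum came within the allowance: 90.1 kcal/mol, 0.2 kcal/mol from its barrier at ωB97M-V/def2-TZVP; without the median added the miss is 0.3 kcal/mol; this step is itself among the 175 steps counted.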